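`CCOC(=O)[C:6]1=[C:5](OC)[C@@H:3]2CC[C@H:4]1[C:7]2=[O:9]>>CCOC(=O)[C:6]1=[CH:4]CC[CH:3]=[C:5]1OC.[C-:7]#[O+:9]`

`CC[C:6]1=[C:5](OC)[C@H:3]2CC[C@@H:4]1[C:7]2=[O:9]>>CC[C:6]1=[CH:4]CC[CH:3]=[C:5]1OC.[C-:7]#[O+:9]`

Read from left to right, both reactions drawn here are of one class: each is a cheletropic loss of carbon monoxide from a cyclic ketone to a diene.

The one change between the two structures is the group on C6: the ethoxycarbonyl member carries an ethoxycarbonyl group there, the ethyl member an ethyl group. Each reactant is a bicyclic ketone: a six-membered carbon ring with a one-carbon carbonyl bridge across it. In both members, C7 is the carbonyl carbon, double-bonded to O9 and joined to the two bridgehead carbons, C3 and C4. One link between the bridgeheads is a plain chain of two methylene groups. The other link is the alkene pair C5 and C6, with C5 bonded to C3 and C6 bonded to C4. C5 bears a methoxy group.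

The bond changes are the same in both members. C3-C7 breaks and C4-C7 breaks. C7-O9 rises to a triple bond. C3-C5 rises to a double bond, C4-C6 rises to a double bond, and C5-C6 drops to a single bond. The changed group stands on C6, next to C4, one of the two carbons that gives up its bond to C7. C6 keeps all its neighbours; what changes there is which of its ring bonds is double. The products are carbon monoxide, made up of C7 and O9, and a cyclohexadiene that keeps the methoxy group on C5 and the changed group on C6.

The energies in both media rest on the geometries optimised in the gas phase; the barriers are told in electronic energy, all of them at B3LYP-D3(BJ)/def2-SVP; at 1.0 kcal/mol or less a gap counts as too close to call; the two barriers have one kind of zero: the reactant at its lowest located minimum.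

In the gas phase, the ethoxycarbonyl member has a barrier of 38.2 kcal/mol and the ethyl member one of 33.4 kcal/mol: the two lie 4.8 kcal/mol apart, and the ethyl member has the lower barrier.

The ethoxycarbonyl member comes to a barrier of 38.0 kcal/mol in a conductor-like polarizable continuum model of toluene, the ethyl member to one of 34.6 kcal/mol; the ethyl member's is the lower by 3.4 kcal/mol.

The change from the gas phase to the conductor-like model of toluene moves the ethoxycarbonyl member's barrier by -0.2 kcal/mol and the ethyl member's by +1.2 kcal/mol: the gap (the ethyl member's barrier less the ethoxycarbonyl member's) goes from -4.8 kcal/mol to -3.4 kcal/mol and so moves by 1.4 kcal/mol.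

Among 320 counted pairs that 264 reactions of the class form, barriers move by 1.1 kcal/mol in the median, gaps by 0.1 kcal/mol, each taken without its sign; in eight of ten pairs the gap moves by 0.3 kcal/mol at most; among the 131 pairs with a called gap in the gas phase the order is the same in the conductor-like model of toluene for 122, the other way round for none and too close to call for 9; this pair is one of those counted.

When a further pair of the class is taken up, the gap in the conductor-like model of toluene is estimated as the gap in the gas phase, plus or minus 0.3 kcal/mol in eight cases of ten; the barriers themselves move at least twice as far: 1.1 kcal/mol in the median against 0.1 kcal/mol; how true the continuum model is lies outside these numbers.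

With 1.4 kcal/mol, the move of this pair's gap lies beyond the 0.3 kcal/mol that eight of ten keep; and the order stands: the lower barrier is the ethyl member's in the gas phase and in the conductor-like model of toluene.

How often such an estimate holds was counted on some computed cases of the class; for further cases it may hold less often.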